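`C/[N:4]=[N+:7](\C)[N-:1]c1ccc(Br)cc1.FC(F)(F)[C:5]#[CH:2]`

A ring of five reacting atoms, N4, N7, N1, C5 and C2, stands at the saddle point of the reaction `C/[N:4]=[N+:7](\C)[N-:1]c1ccc(Br)cc1.FC(F)(F)[C:5]#[CH:2]>>C[N:4]1[N:7](C)[N:1](c2ccc(Br)cc2)[C:5](C(F)(F)F)=[CH:2]1`. The left-hand molecule is a chain of three nitrogens. N4 carries a methyl group and is doubly bonded to N7, N7 carries the second methyl group and a formal positive charge, and N1 carries a formal negative charge and the bromophenyl group. The partner has a carbon-carbon triple bond between C5, which bears the trifluoromethyl group, and C2, which bears a hydrogen. As drawn, from left to right, this step is a 1,3-dipolar cycloaddition of an azimine to an alkyne. Two bonds form. N4-C2 joins the methyl-bearing end of the chain to the hydrogen-bearing carbon, and N1-C5 joins the aryl-bearing nitrogen to the carbon with the trifluoromethyl group. N4-N7 drops to a single bond, C2-C5 drops to a double bond, and the product as drawn has no formal charges.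

The saddle point and the minima on both sides were optimised at B3LYP-D3(BJ)/def2-SVP, and every other level here is a single point on those geometries. How high is the barrier of this step at each level? What does each change of level do to the number? For the energies, energies are given in electronic energy at B3LYP-D3(BJ)/def2-SVP in the gas phase, unless something else is named, and a barrier is counted from the separated molecules.

Three further levels stand beside the level of the geometries. The first keeps its basis set and changes the method. Set against B3LYP-D3(BJ)/def2-SVP, PBE0-D3(BJ)/def2-SVP//B3LYP-D3(BJ)/def2-SVP lowers the barrier, counted from the separated molecules, by 1.1 kcal/mol, both in electronic energy in the gas phase. The other two share a basis set of their own. Set against B3LYP-D3(BJ)/def2-SVP, M06-2X/def2-TZVP//B3LYP-D3(BJ)/def2-SVP raises the barrier, counted from the separated molecules, by 5.7 kcal/mol, both in electronic energy in the gas phase. Set against B3LYP-D3(BJ)/def2-SVP, ωB97X-D/def2-TZVP//B3LYP-D3(BJ)/def2-SVP raises the barrier, counted from the separated molecules, by 7.1 kcal/mol, both in electronic energy in the gas phase.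

Now the barriers themselves, in the same order. The reference is a barrier of 7.6 kcal/mol in electronic energy above the separated molecules at B3LYP-D3(BJ)/def2-SVP in the gas phase. The first single point gives a barrier of 6.6 kcal/mol in electronic energy above the separated molecules at PBE0-D3(BJ)/def2-SVP//B3LYP-D3(BJ)/def2-SVP in the gas phase. Next comes a barrier of 13.4 kcal/mol in electronic energy above the separated molecules at M06-2X/def2-TZVP//B3LYP-D3(BJ)/def2-SVP in the gas phase. The last of the three yields a barrier of 14.7 kcal/mol in electronic energy above the separated molecules at ωB97X-D/def2-TZVP//B3LYP-D3(BJ)/def2-SVP in the gas phase.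

What separates the two sides of the step? The calculation finds a -59.8 kcal/mol reaction energy in electronic energy between the separate, relaxed molecules of the two sides at B3LYP-D3(BJ)/def2-SVP in the gas phase. Beside it stands a -67.9 kcal/mol reaction energy in electronic energy between the separate, relaxed molecules of the two sides at PBE0-D3(BJ)/def2-SVP//B3LYP-D3(BJ)/def2-SVP in the gas phase. Then comes a -57.2 kcal/mol reaction energy in electronic energy between the separate, relaxed molecules of the two sides at M06-2X/def2-TZVP//B3LYP-D3(BJ)/def2-SVP in the gas phase. The series closes with a -58.2 kcal/mol reaction energy in electronic energy between the separate, relaxed molecules of the two sides at ωB97X-D/def2-TZVP//B3LYP-D3(BJ)/def2-SVP in the gas phase.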